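The drawn reaction joins two molecules: `O=C1C(=C(O)[C@@](C)(S1)C[C:8]#[CH:1])C.c1c(ccc(c1)C[N:9]=[N+:7]=[N-:3])F>>C1(C)=C(O)[C@@](SC1=O)(C[c:8]1[n:3][n:7][n:9]([cH:1]1)Cc1ccc(F)cc1)C`. This is a cycloaddition of an azide to a terminal alkyne that gives the 1,4-triazole.

In the substrate, `O=C1S[C@](C)(C(=C1C)O)C[C:8]#[CH:1]`, a five-membered ring holds one sulfur atom, a carbonyl carbon and a carbon-carbon double bond that bears a methyl group and a hydroxyl group. The ring carbon bonded to sulfur is quaternary. It carries a methyl group and a methylene group, and that methylene group carries the alkyne. C8 is the internal alkyne carbon, C1 is the terminal one, and C1 bears the alkyne's hydrogen. In the fluorobenzyl azide, `c1cc(C[N:9]=[N+:7]=[N-:3])ccc1F`, N9 is bonded to the benzylic methylene group, N7 is the central nitrogen with the formal positive charge, and N3 is the terminal nitrogen with the formal negative charge. On the product side, C1-N9 forms and C8-N3 forms. These bonds close the triazole ring, which keeps the hydrogen on C1, the benzyl group on N9 and the methylene group on C8.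

The forecaster was given the structures, the changing bonds, the method and the questions, and no number. The forecaster judged the alkyne to be unactivated, with a methylene spacer between it and the ring. It reasoned that a methylene group would likewise insulate the azide from the fluorinated ring. The forecaster expected a barrier like that of a simple alkyl azide with a simple alkyne. It thought that the cost of bending both partners should dominate, with only modest compensation from orbital interaction. It also reasoned that contacts between the partners would be lost at the transition state, and that this would add to the barrier. For the lengths, the forecaster reasoned that the terminal carbon C1 could approach closely. It expected the large propargylic group on C8 to keep that carbon further from N3. The forecaster assumed that the terminal azide nitrogen would bend less and bond less readily. It therefore expected C1-N9 to be the shorter forming bond and C8-N3 the longer one.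

Behind energies and coordinates stands OrbMol v2 (a neural network potential). The potential stands in for ωB97M-V/def2-TZVPD. A small network trained on related steps at the potential's target DFT level corrected geometries and energies alike. Values are gas-phase electronic energy, counted from the complex of the two partners.

The computation returns a barrier of 25.6 kcal/mol. The blind forecast of 24.0 kcal/mol for the barrier was 1.6 kcal/mol too low. Only one starting arrangement and conformer of the partners was followed.

Between the two sides of the step lies a -70.1 kcal/mol reaction energy, from the first minimum to the last. The new triazole ring has C1-N9 measuring 1.35 Å at the product end and C8-N3 at 1.36 Å at the product end of the path.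

Now the saddle point itself. Wiberg bond orders and charges come from GFN2-xTB. The two forming bonds carry a bond order of 0.27 for C1-N9 in the transition structure and a bond order of 0.28 for C8-N3. The alkyne carbons share a bond order of 2.57 for C1-C8. The azide chain shows a bond order of 1.47 for N9-N7 and a bond order of 2.07 for N7-N3.

The computed saddle point shows C1-N9 measuring 2.13 Å at the saddle. The guess of 2.10 Å for C1-N9 proved 0.03 Å too short. At the other new bond it has C8-N3 of length 2.13 Å at the saddle point. The guess of 2.22 Å for C8-N3 proved 0.09 Å too long.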